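`C[O:6][C@:9]1(C)[N:8]=[N:4]1`

On C9 of `C[O:6][C@:9]1(C)[N:8]=[N:4]1` sit two groups: a methoxy group, bound through O6, and a methyl group. Next to C9 stand the two nitrogens, N8 and N4, and the molecule has no other heavy atoms beyond the two methyl carbons. The reaction as drawn is `C[O:6][C@:9]1(C)[N:8]=[N:4]1>>C[O:6][C:9]C.[N:8]#[N:4]`. As drawn, from left to right, this step is a loss of dinitrogen from a diazirine to a carbene. Start with the ring. C9, N8 and N4 make up a three-membered ring, and C9 is its one carbon. N8 and N4 are joined to each other by a double bond, and each is joined to C9 by a single bond. C9 has four bonds in the reactant: to N8, to N4, to O6 and to the methyl carbon. Neither nitrogen carries any other group, and neither drawing shows a formal charge. Two bonds have to break: C9-N8 breaks and C9-N4 breaks. Both belong to the ring, so no ring remains in the products. The N8-N4 bond rises to a triple bond, and the two nitrogens leave as the separate molecule `[N:8]#[N:4]`. In the other product, `C[O:6][C:9]C`, C9 bears the methoxy group and the methyl group alone, with two bonds in the drawing. The O6-C9 bond is drawn with a single line on both sides of the arrow. No hydrogen changes place. The two methyl groups, one on O6 and one on C9, appear unchanged on both sides of the arrow. Geometries from B3LYP-D3(BJ)/def2-SVP; on them electronic energies in the gas phase, barriers from the reactant at its lowest located minimum. This step's barrier reads 27.5 kcal/mol at B3LYP-D3(BJ)/def2-SVP and 29.5 kcal/mol at ωB97M-V/def2-TZVP, a move by +2.0 kcal/mol. Its class, 56 steps computed alike, has a median of +1.3 kcal/mol for that change, with eight of ten from -0.2 kcal/mol to +2.7 kcal/mol: this step lies inside that span. The barrier at B3LYP-D3(BJ)/def2-SVP with the class's median added came within 1.5 kcal/mol of the barrier at ωB97M-V/def2-TZVP in eight of ten or more of these steps: allow for as much on a next step of the class. This step's own sum, 28.8 kcal/mol, misses its barrier at ωB97M-V/def2-TZVP by 0.7 kcal/mol: within the allowance; taken as it is, the barrier at B3LYP-D3(BJ)/def2-SVP misses that at ωB97M-V/def2-TZVP by 2.0 kcal/mol; this step is itself among the 56 steps counted.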